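Bonds to make and break in `CC(C)(C)C[C@@:5]1([Cl:4])[N:1]=[N:3]1>>CC(C)(C)C[C:5][Cl:4].[N:1]#[N:3]`: C5-N1 and C5-N3 are the two that break, and no bond appears between atoms that were unbonded on the left.

As drawn, from left to right, this step is a loss of dinitrogen from a diazirine to a carbene.

Reactant first: `CC(C)(C)C[C:5]1([Cl:4])[N:1]=[N:3]1` is one neutral molecule built on a three-membered ring of one carbon and two nitrogens. C5 is the ring carbon, and N1 and N3 are the ring nitrogens, joined to each other by a double bond. Beyond its two bonds to nitrogen, C5 carries Cl4 and a methylene group, and that methylene bears a tert-butyl group. Neither nitrogen has a substituent or a hydrogen. The product side holds two neutral molecules. N1 and N3 end up as `[N:1]#[N:3]`, where N1-N3 rises to a triple bond. The other molecule, `CC(C)(C)C[C:5][Cl:4]`, is the carbene, and its C5 has two bonds and carries no hydrogen.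

Energies, geometries and harmonic frequencies alike come from B3LYP-D3(BJ)/def2-SVP, gas phase; the two reaction energies told here are taken between the separate, relaxed molecules of the two sides, as the product side's energy less the reactant side's; the class is one in which one molecule becomes two; 298.15 K, every species an ideal gas at 1 atm. A correction of -14.7 kcal/mol leads from this step's reaction energy of 13.7 kcal/mol in electronic energy to -1.0 kcal/mol in free energy. One molecule ends as two, so vibration has turned into free motion: the entropy term alone comes to -11.6 kcal/mol; the remaining -3.1 kcal/mol of the correction comes from zero-point energy and thermal enthalpy. Across all classes, over 8,144 computed steps in which one molecule becomes two (none larger than 24 non-hydrogen atoms), the corrections have their median at -15.1 kcal/mol; -17.1 kcal/mol to -13.3 kcal/mol holds four in five; for a step whose class is not counted, that gives: electronic reaction energy less 15.1 kcal/mol, margin 2.0 kcal/mol. The margin is too narrow for some kinds of splitting, though, which take off about 18 kcal/mol. Counting this class alone, 107 steps give a median correction of -14.3 kcal/mol, four in five between -14.8 kcal/mol and -12.9 kcal/mol; the step told here stands inside that range. The class's rule gives a further step's reaction energy in free energy as its electronic reaction energy less 14.3 kcal/mol, give or take 1.4 kcal/mol, as far as that range reaches from the median; both margins are on the correction between the two kinds of energy, neither on the level's own error. Worked on this step, the rule by the count of molecules gives -1.4 kcal/mol; computed: -1.0 kcal/mol; 0.4 kcal/mol apart, inside the count's margin of 2.0 kcal/mol. The class's rule on this step: 13.7 kcal/mol less 14.3 kcal/mol gives -0.6 kcal/mol, 0.4 kcal/mol from the computed -1.0 kcal/mol, inside the class's margin of 1.4 kcal/mol; of the two rules neither lands nearer. This step's electronic reaction energy is better taken from ωB97M-V/def2-TZVP, which on the same geometries gives +6.7 kcal/mol.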